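A: Start with what is drawn. The reactant `C[C@H:1]1C[CH:5]=CC[O:3]1` is a six-membered ring holding one oxygen, O3, and one carbon-carbon double bond. C1 is bonded to O3, carries the methyl group and bears H1. C5 is an alkene carbon that bears H5, and a single methylene group separates it from C1.

B: And the products?

A: They are `C[C:1]1=[O+:3]CC=[C-:5]C1` and `[H][H]`. C1-H1 breaks, C5-H5 breaks, and H1-H5 forms. In the drawn product C1-O3 rises to a double bond, O3 carries a formal positive charge and C5 a formal negative one.

B: C1 and C5 are not neighbours. Which atoms make up the reacting ring?

A: H1, C1, the methylene carbon, C5 and H5, so the reacting atoms form a ring of five.

B: What would one expect from the structures alone?

A: The forecaster reasoned that H1 should leave with its electron pair, because the oxygen lone pair and the methyl group could feed the emerging cationic centre at C1. It therefore expected C1-H1 to change before H1-H5. The forecaster pictured H1 then pulling H5 off C5 as a proton, so that the path would run in two stages through a single saddle. The forecaster thought the charge-separated product would lie high above the reactant with no solvent around it. The transition state should then be late, and the barrier was expected to be very high.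

B: Then let us walk the path. What conventions apply?

A: For the energies, what follows is electronic energy at B3LYP-D3(BJ)/def2-SVP in the gas phase wherever nothing else is named, with each barrier counted from the minimum at the reactant end of the path. For the bonds, bond orders are Wiberg bond orders in the IAO basis.

B: Where do the two hydrogens stand at a point on the climb?

A: The calculation gives that at 26% of the stretch of the path in which the bonds change the electronic energy at B3LYP-D3(BJ)/def2-SVP in the gas phase is 91.5 kcal/mol above the minimum at the reactant end of the path, with H1-H5 at 1.32 Å (bond order 0.13), C5-H5 at 1.18 Å (0.81), C1-H1 at 1.72 Å (0.56).

B: Next I would look for the top. Where is it?

A: In the calculation, the transition state lies at 51% of the stretch of the path in which the bonds change. For the pair of bonds that involve H5, at the transition state, C5-H5 and H1-H5 are about equally far along.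

B: How high is it?

A: The calculation gives a 106.7 kcal/mol barrier in electronic energy above the minimum at the reactant end of the path at B3LYP-D3(BJ)/def2-SVP in the gas phase. On the same geometry it gives a 113.0 kcal/mol barrier in electronic energy above the minimum at the reactant end of the path at ωB97M-V/def2-TZVP//B3LYP-D3(BJ)/def2-SVP in the gas phase.

B: And against the estimate?

A: On the height, the blind forecast of 115.0 kcal/mol for the barrier in electronic energy above the minimum at the reactant end of the path at B3LYP-D3(BJ)/def2-SVP in the gas phase came out 8.3 kcal/mol too high.

B: What about the position of the saddle?

A: On that point, the blind forecast that the transition state would be late holds: judged by how far the bond changes have come, the transition state is late.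

B: Now the sequence. Where does each bond pass the midpoint of its change?

A: According to the calculation, C1-H1 reaches half of its change at 32% of the stretch of the path in which the bonds change, C5-H5 reaches half of its change at 45% of that stretch, and H1-H5 reaches half of its change at 46% of that stretch.

B: Does that fix an order?

A: On the sequence, the blind forecast that C1-H1 would change before H1-H5 along the path has the numbers leaning in its favour: they put C1-H1 ahead, though not by enough on every measure for a firm call.

B: And the number of phases?

A: On the shape of the path, the forecast that the path would run in two stages does not hold: the path runs in one stage.

B: Finally, look at the product end, where the hydrogen molecule should be apart from both carbons. What does the ring and its departing pair look like there?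

A: The calculation gives that at 99% of the stretch of the path in which the bonds change the electronic energy at B3LYP-D3(BJ)/def2-SVP in the gas phase is 100.3 kcal/mol above the minimum at the reactant end of the path, with H1-H5 at 0.81 Å (bond order 0.90), C5-H5 at 1.97 Å (0.09), C1-H1 at 2.64 Å (0.02).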